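`C=[CH:9][C@@H:4](N)[C:5](=[O:6])[NH2:1]`

N1-C9 has to form. C4-C9 and C5-N1 have to break, in the reaction as drawn: `C=[CH:9][C@@H:4](N)[C:5](=[O:6])[NH2:1]>>N[CH:4]=[C:5]=[O:6].C=[CH:9][NH2:1]`. What changes in this step is this: a carbon-nitrogen bond forms, a carbon-carbon bond breaks, a carbon-nitrogen bond breaks and a carbon-carbon single bond becomes a double bond; the class of this step holds steps that start from one molecule, taken from two public data sets and computed anew, that share one pattern of such changes with it. Membership goes by the changing bonds and by which of them share an atom, not by what else the molecule bears; the largest member has 10 non-hydrogen atoms. The reactant `C=[CH:9][C@@H:4](N)[C:5]([NH2:1])=[O:6]` is an open-chain primary amide with no formal charge on any atom. Of its five labelled atoms, C4, C5 and C9 are carbons, N1 is the amide nitrogen and O6 the carbonyl oxygen. C5 bears O6 by a double bond, N1 by a single bond, and C4 by a single bond. N1 carries two hydrogens. C4 is a stereocentre that bears an amino group, one hydrogen, C5 and C9. C9 is the inner carbon of a vinyl group: it carries one hydrogen and a double bond to an unlabelled methylene end. N1 and C9 stand three bonds apart along the chain through C5 and C4. The step forms N1-C9 and breaks C4-C9 and C5-N1, and one molecule becomes two. At the saddle point four of the five labelled atoms, N1, C9, C4 and C5, form a ring, and O6 lies outside it. C4-C5 rises to a double bond in `N[CH:4]=[C:5]=[O:6]`, a ketene, where C4 bears the amino group and one hydrogen and is a stereocentre no longer. In `C=[CH:9][NH2:1]`, an enamine, C9 bears N1 in the place of C4. Measured from the minimum at the reactant end of the path, the two barriers share one level, B3LYP-D3(BJ)/def2-SVP, which also gave geometries and harmonic frequencies; the gas counts as ideal, 1 atm, 298.15 K; in this class one molecule passes through the saddle point. Three terms lead from the electronic barrier to the free energy of activation: zero-point energy, thermal enthalpy, and minus the temperature times the entropy, each as a change. This step has an electronic barrier of 94.9 kcal/mol; in free energy it stands at 93.1 kcal/mol: a correction of -1.8 kcal/mol. Over 387 counted steps of the class: a median correction of -1.9 kcal/mol, -3.4 kcal/mol to -0.8 kcal/mol for four in five; this step's correction lies inside that range. A margin of 1.5 kcal/mol around the electronic barrier less 1.9 kcal/mol took in at least four in five of these steps: keep it for a further step. Here: 93.0 kcal/mol with the median correction, 93.1 kcal/mol by the calculation: 0.1 kcal/mol apart, inside the margin.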